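`O=C(c1cn(Cc2cccc(Oc3ccccc3)c2)nn1)[N:3]1[CH2:5][CH2:4][N:2](S(=O)(=O)c2ccc(Cl)cc2)[CH2:1][CH2:6]1`

Look first at what sits on the ring: N3 carries a carbonyl leading to a triazole, and N2 carries a sulfonyl group bearing a chlorophenyl ring. Beyond the triazole hangs a phenoxybenzyl tail. A student asks me: how high is the barrier for this ring to move? Here is the molecule.

`O=C(c1cn(Cc2cccc(Oc3ccccc3)c2)nn1)[N:3]1[CH2:5][CH2:4][N:2](S(=O)(=O)c2ccc(Cl)cc2)[CH2:1][CH2:6]1`

Read the moving atoms off the drawing in order around the ring: C5-C4-N2-C1-C6-N3, with N3 and N2 facing each other across it. The motion is a piperazine ring leaving its chair.

The forecaster, shown only the drawing and the motion, fixed first on the flattened nitrogens. N3 carries the carbonyl, its lone pair runs into the amide, and that should spare some torsional cost at that end of the ring, though the amide plane must stay conjugated and its partial double bond strains C5 and C6 a little as the ring twists. N2, under the sulfonyl, seemed only partly pyramidal with a soft inversion, able to adapt while the sulfonyl swings to a pseudo-equatorial position without a serious clash. The chlorophenyl ring, the triazole and the phenoxybenzyl tail looked like spectators, far from the moving atoms, with folding of the tail adding only small noise through dispersion contacts. Starting from the familiar carbocyclic profile, the forecaster lowered the barrier slightly, reasoning that the flattened nitrogens make eclipsing in the half-chair-like transition state cheaper, with fewer hydrogen pairs opposing each other. The twist-boat should stay clearly above the chair, it reasoned, with strain slightly reduced, as carbon-nitrogen bonds are shorter but the nitrogens lack axial hydrogens.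

Now hold that reasoning against the calculation, taking the shape first. The ring starts as a chair and ends as a twist-boat. In the chair the ring's puckering amplitude is 0.57 Å, at the top 0.58 Å, in the twist-boat 0.72 Å. The angle sum at N2 goes from about 345° in the chair to 358° at the top and to about 355° in the twist-boat.

Next come the energies. Barriers are gas-phase electronic energies above the starting form. Trained on ωB97M-V/def2-TZVPD data, the neural network potential OrbMol v2 supplied geometries and energies; only one starting conformer was followed. The path crosses a saddle point 3.3 kcal/mol above the start. The guess for the barrier, 9.5 kcal/mol, lay 6.2 kcal/mol too high. The two minima lie 0.4 kcal/mol apart, too little to call one the lower. On end minus start the forecaster said 5.0 kcal/mol, which is 5.4 kcal/mol too high. Other ways out of this chair, and the other chair, were not computed.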